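Begin with what stays the same on both sides of the step: the fused pyrrole and pyrimidine rings keep their ethyl, methoxy and pyridylsulfanyl groups, and the ring ligand stays on ruthenium. Now look at the aldehyde and the ruthenium hydride as they react: `CCc1[nH]c2nc(Sc3cccnc3)nc(OC)c2c1[CH:5]=[O:4].[RuH:1]<-1<-2<-3<-4<-56(<-[c]7(C)[cH]5[cH]4[c]3([cH]2[cH]71)C(C)C)<-[NH2:3]CC[N]6S(=O)(=O)C>>CCc1[nH]c2nc(Sc3cccnc3)nc(OC)c2c1[CH2:5][OH:4].[Ru:1]<-1<-2<-3<-4<-56([N](CC[NH:3]6)S(=O)(=O)C)<-[cH]6[cH]5[c]1([cH]2[cH]4[c]63C)C(C)C`. In kind, the step is a transfer of two hydrogens, one from ruthenium and one from nitrogen, to a carbonyl group. Which bonds change? As drawn, C5-H1 and O4-H3 form, and Ru1-H1 and N3-H3 break. The energies and coordinates stem from a neural network potential, OrbMol v2. What sits on the metal? The ligands of Ru1 at the start include cymene and a mesylated ethylenediamine. You will also find H1 on Ru1 and H3 on N3, the nitrogen that carries no mesyl group. The two drawn molecules form one complex at the start and at the end.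

The forecaster saw the drawing, the kind of step, the method and a note on the starting form, but no number. The forecaster judged the hydride H1 well activated, the ring ligand and the amine donor making the metal rich in electrons, and it took N3-H3 for a fairly acidic proton donor. It reasoned that the mesyl group would withdraw charge and make H1 slightly less eager to leave. It expected both hydrogens to move in one concerted, asynchronous step through a cyclic arrangement, with hydride transfer to C5 leading, O4 already strongly hydrogen bonded to H3 and the proton finishing late. It judged the carbonyl the weak partner, as the pyrrole nitrogen pushes density into O4, which dulls C5 as an electrophile and improves O4 as an acceptor. It reasoned that reduction would destroy that conjugation and make the step uphill, unlike with a simple aldehyde. It counted the ethyl group beside the carbonyl as mild crowding and, from an uphill step, expected a somewhat late saddle point behind a modest barrier.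

What did the calculation find? In the arrangement computed, the aromatic ring on C5 points away from the ring ligand of Ru1. Look first at the moving hydrogens. C5-H1 is 1.24 Å in the transition state, and Ru1-H1 stands at 1.88 Å in the transition structure. O4-H3 is 1.33 Å at the saddle, and N3-H3 is 1.17 Å in the transition state. The hydride still bridges metal and carbon at the saddle point, nearer to carbon, while the proton is on the move. The guess for C5-H1 at the transition state, 1.50 Å, came out 0.26 Å too long, and the guess for Ru1-H1 in the transition state, 1.76 Å, proved 0.12 Å too short. And the frame around them? At the transition state the angle Ru1-H1-C5 comes to 136°, and the angle N3-H3-O4 is 161° in the transition structure. Ru1-N3 is 2.10 Å in the transition structure, and at the transition state O4-C5 measures 1.33 Å. No bond lengths are given for the start and the end, as too few were checked. Does the path stop partway? The path runs through to the alcohol, and it is less sure that no ion pair, with the hydride alone moved, lies on the way behind a saddle point of its own.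

OrbMol v2 aims to copy ωB97M-V/def2-TZVPD; a small network trained at this level on like steps corrected its electronic energies. How high is the climb? Gas-phase electronic energy is meant, counted from the starting form. The step passes over a barrier that comes to 20.5 kcal/mol. The barrier counts from a single arrangement and conformer of the partners, and a lower one may exist. For the barrier the guess came to 13.0 kcal/mol, 7.5 kcal/mol too low. And the far end? The step ends 4.5 kcal/mol above its start, and the guess of 7.0 kcal/mol for end minus start ended up 2.5 kcal/mol too high. That leaves a return barrier of 16.0 kcal/mol. Zero-point energy is missing from the electronic energies, while a hydrogen moves in this step.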